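For the step `[NH:6]=[NH+:7][NH-:2].C[C:9]#[CH:5]>>C[C:9]1=[CH:5][NH:6][NH:7][NH:2]1`, which bonds have to be made and broken at N6, N2, C5 and C9, and where does this step stand in its class? The step drawn here, read from left to right, is a 1,3-dipolar cycloaddition of an azimine to an alkyne. N6-C5 and N2-C9 are the two new bonds on the product side, and no bond breaks as drawn. N6-N7 drops to a single bond, and C5-C9, triple in the alkyne, is a double bond in the product. The azimine is an open chain of three nitrogens, each carrying one hydrogen, with a positive formal charge on the middle atom N7 and a negative one on the end atom N2. In the alkyne, C5 carries a hydrogen and C9 a methyl group. The product is an uncharged five-membered ring of C9, C5, N6, N7 and N2, with the methyl group on C9, the ring atom bonded to N2. Reaction energies are differences between the separate, relaxed molecules of the two sides; one set of geometries, optimised at B3LYP-D3(BJ)/def2-SVP, serves both levels; the comparison is of electronic energies in the gas phase. This step's reaction energy is -46.9 kcal/mol at B3LYP/def2-SVP and -51.4 kcal/mol at B3LYP-D3(BJ)/def2-SVP, a shift of -4.5 kcal/mol. Over 413 counted steps of this class, the shift has a median of -8.1 kcal/mol, eight of ten from -9.8 kcal/mol to -6.8 kcal/mol; this step, one of those counted, lies over that span. As to a further step of the class, the estimate of the reaction energy at B3LYP-D3(BJ)/def2-SVP is the value at B3LYP/def2-SVP less 8.1 kcal/mol, allowing 1.7 kcal/mol (how far that span reaches from its median); it is the shift's spread that the margin measures: how near either level comes to the true value is another matter. For this step the rule yields -46.9 kcal/mol less 8.1 kcal/mol, that is -55.0 kcal/mol; the calculation at B3LYP-D3(BJ)/def2-SVP has -51.4 kcal/mol; the two values lie 3.6 kcal/mol apart, outside the margin.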